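Take the structures as drawn: `C/[N:6]=[CH:8]/[C:3](C(F)(F)F)=[C:5](/C)[CH3:1]>>C[NH:6]/[CH:8]=[C:3](/C(F)(F)F)[C:5](C)=[CH2:1]`. On the left, N6 carries a methyl group and is doubly bonded to C8, which bears one hydrogen and is joined to C3. C3 carries the trifluoromethyl group and is doubly bonded to C5. C5 carries two methyl groups, and one of them is C1. On the right, H1 has left C1 and sits on N6, so the H1-C1 bond breaks and the H1-N6 bond forms. In the same step C1-C5 rises to a double bond, C3-C8 rises to a double bond, C5-C3 drops to a single bond and C8-N6 drops to a single bond.

The step drawn here, read from left to right, is a [1,5] sigmatropic shift of hydrogen from a methyl group, cis to the imine carbon and facing the lone pair of nitrogen, to the nitrogen of a 1-azadiene, giving a dienamine.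

How hard should that be? The forecaster reasoned that the hydrogen must be shared between a carbon and a nitrogen while the double bonds reorganize. Nitrogen should make the shift easier than a purely carbon one because it is more basic and more electronegative. The trifluoromethyl group on C3 should also help by stabilizing negative character on the carbon end. The forecaster concluded that the barrier would sit somewhat below that of a purely carbon shift.

The balance of the two sides comes next. The forecaster reasoned that a terminal methylene would be a less stable double bond than the tetrasubstituted one on the left. It reasoned that imines are normally favored over enamines. The push-pull conjugation of the dienamine should recover a good part of that loss. The forecaster expected the step to end uphill on balance.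

Now the calculation. Unless something else is named, an energy here is an electronic energy at ωB97M-V/def2-TZVP on geometries from B3LYP-D3(BJ)/def2-SVP in the gas phase, and a barrier is counted from the reactant at its lowest located minimum.

The hydrogen transfer has a 25.5 kcal/mol barrier in electronic energy above the reactant at its lowest located minimum at ωB97M-V/def2-TZVP//B3LYP-D3(BJ)/def2-SVP in the gas phase. The blind forecast of 33.0 kcal/mol for the barrier in electronic energy above the reactant at its lowest located minimum at ωB97M-V/def2-TZVP//B3LYP-D3(BJ)/def2-SVP in the gas phase came out 7.5 kcal/mol too high.

A chemist planning a reaction will want that saddle point in other kinds of energy too. With zero-point energy counted, the step has a 22.7 kcal/mol barrier in electronic energy with zero-point energy above the reactant at its lowest located minimum at ωB97M-V/def2-TZVP//B3LYP-D3(BJ)/def2-SVP in the gas phase. Enthalpy gives a 22.2 kcal/mol barrier in enthalpy above the reactant at its lowest located minimum at ωB97M-V/def2-TZVP//B3LYP-D3(BJ)/def2-SVP in the gas phase. The plain harmonic treatment brings a 23.5 kcal/mol barrier in free energy (harmonic, 1 atm) above the reactant at its lowest located minimum at ωB97M-V/def2-TZVP//B3LYP-D3(BJ)/def2-SVP in the gas phase.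

The standard state of a free energy is the reference concentration at which every species is counted, given as a pressure for a gas and as a molarity for dissolved species. The molar choice gives a 23.5 kcal/mol barrier in free energy (harmonic, 1 M) above the reactant at its lowest located minimum at ωB97M-V/def2-TZVP//B3LYP-D3(BJ)/def2-SVP in the gas phase. Handling the low modes after Grimme gives a 23.2 kcal/mol barrier in free energy (low modes after Grimme, 1 atm) above the reactant at its lowest located minimum at ωB97M-V/def2-TZVP//B3LYP-D3(BJ)/def2-SVP in the gas phase. With the molar choice as well, the step has a 23.2 kcal/mol barrier in free energy (low modes after Grimme, 1 M) above the reactant at its lowest located minimum at ωB97M-V/def2-TZVP//B3LYP-D3(BJ)/def2-SVP in the gas phase.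

That leaves where the step leads. The path ends with a reaction energy in electronic energy between the minima at the two ends of the path at B3LYP-D3(BJ)/def2-SVP in the gas phase that comes to -2.2 kcal/mol. The step carries a reaction energy in electronic energy between the minima at the two ends of the path at ωB97M-V/def2-TZVP//B3LYP-D3(BJ)/def2-SVP in the gas phase that comes to -1.7 kcal/mol. The calculation also has a reaction energy in electronic energy between the separate, relaxed molecules of the two sides at ωB97M-V/def2-TZVP//B3LYP-D3(BJ)/def2-SVP in the gas phase that comes to -1.6 kcal/mol. The blind forecast of 5.0 kcal/mol for the reaction energy in electronic energy between the separate, relaxed molecules of the two sides at ωB97M-V/def2-TZVP//B3LYP-D3(BJ)/def2-SVP in the gas phase came out 6.6 kcal/mol too high.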